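The structures as drawn, `CC[C:3]#[N+:2][N-:8]/[C:5](C1CC1)=[N:7]/C>>CC[c:3]1[n:2][n:8][c:5](C2CC2)[n:7]1C`, place an ethyl group on C3, a cyclopropyl group on C5 and a methyl group on N7. In the reactant, C3 carries a triple bond to N2, and N2 bears the formal positive charge. N8, joined to N2 and to C5, bears the formal negative charge, and C5 has a double bond to N7. The one bond drawn as new is C3-N7, which joins the carbon end of the chain to the nitrogen that carries the methyl group. The product, `CCc1nnc(C2CC2)n1C`, has a five-membered ring, and its ethyl, cyclopropyl and methyl groups stay on the atoms that held them in the reactant.

As drawn, from left to right, this step is a ring closure of an N-imidoyl nitrile imine to a 4H-1,2,4-triazole.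

The saddle point and the minima on both sides were optimised at B3LYP-D3(BJ)/def2-SVP, and every other level in this discussion is a single point on those geometries. How high is the barrier to forming C3-N7 at the level of the geometry? What does each other level do to that barrier, and by how much? And what reaction energy does each level assign to the ring closure? This discussion concerns this one saddle point and offers no ranking of the levels.

Unless the sentence names something else, read every energy as electronic energy at B3LYP-D3(BJ)/def2-SVP in the gas phase and every barrier as measured from the reactant at its lowest located minimum.

The shifts come first. One level keeps the basis set of the geometry's own level: in electronic energy in the gas phase, the change from B3LYP-D3(BJ)/def2-SVP to B3LYP/def2-SVP//B3LYP-D3(BJ)/def2-SVP raises the barrier, counted from the reactant at its lowest located minimum, by 1.2 kcal/mol. The next two levels share one functional and differ in basis set. For the first of these, in electronic energy in the gas phase, the change from B3LYP-D3(BJ)/def2-SVP to M06-2X/6-311+G(d,p)//B3LYP-D3(BJ)/def2-SVP moves the barrier, counted from the reactant at its lowest located minimum, by 0.6 kcal/mol: the two values count as about the same. For the second, in electronic energy in the gas phase, the change from B3LYP-D3(BJ)/def2-SVP to M06-2X/6-31G(d)//B3LYP-D3(BJ)/def2-SVP moves the barrier, counted from the reactant at its lowest located minimum, by 0.6 kcal/mol: the two values count as about the same. The remaining two levels also share one functional and differ in basis set. Here the first case is this: in electronic energy in the gas phase, the change from B3LYP-D3(BJ)/def2-SVP to ωB97X-D/6-311+G(d,p)//B3LYP-D3(BJ)/def2-SVP moves the barrier, counted from the reactant at its lowest located minimum, by 0.4 kcal/mol: the two values count as about the same. The second case closes the series: in electronic energy in the gas phase, the change from B3LYP-D3(BJ)/def2-SVP to ωB97X-D/def2-TZVP//B3LYP-D3(BJ)/def2-SVP moves the barrier, counted from the reactant at its lowest located minimum, by 0.0 kcal/mol: the two values count as about the same.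

Now the barriers themselves, in the same order of levels. Keeping the structures of the saddle point and of the minima on both sides as B3LYP-D3(BJ)/def2-SVP gave them, the barrier in electronic energy above the reactant at its lowest located minimum in the gas phase is 4.0 kcal/mol at B3LYP-D3(BJ)/def2-SVP, 5.2 kcal/mol at B3LYP/def2-SVP, 4.6 kcal/mol at M06-2X/6-311+G(d,p), 4.6 kcal/mol at M06-2X/6-31G(d), 3.6 kcal/mol at ωB97X-D/6-311+G(d,p) and 4.0 kcal/mol at ωB97X-D/def2-TZVP.

The ring closure as a whole remains, taken from the same structures and in the same order. The geometry's own level assigns it a -56.7 kcal/mol reaction energy at B3LYP-D3(BJ)/def2-SVP in the gas phase, in electronic energy, between the reactant and the product, each at its lowest located minimum. The next entry in the series is a -55.0 kcal/mol reaction energy at B3LYP/def2-SVP//B3LYP-D3(BJ)/def2-SVP in the gas phase, in electronic energy, between the reactant and the product, each at its lowest located minimum. The pair that shares a functional then gives a -61.6 kcal/mol reaction energy at M06-2X/6-311+G(d,p)//B3LYP-D3(BJ)/def2-SVP in the gas phase, in electronic energy, between the reactant and the product, each at its lowest located minimum and a -63.8 kcal/mol reaction energy at M06-2X/6-31G(d)//B3LYP-D3(BJ)/def2-SVP in the gas phase, in electronic energy, between the reactant and the product, each at its lowest located minimum. The final pair gives a -63.0 kcal/mol reaction energy at ωB97X-D/6-311+G(d,p)//B3LYP-D3(BJ)/def2-SVP in the gas phase, in electronic energy, between the reactant and the product, each at its lowest located minimum and a -62.6 kcal/mol reaction energy at ωB97X-D/def2-TZVP//B3LYP-D3(BJ)/def2-SVP in the gas phase, in electronic energy, between the reactant and the product, each at its lowest located minimum.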